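Before any calculation, a forecaster has the drawn structures, the bonds that change, the level, the medium and the question, and it has no computed number. The step in question is `FC(F)(F)C[C:1](CC(F)(F)F)=[O+:9][O-:2].[OH2:7]>>FC(F)(F)C[C:1](CC(F)(F)F)([O:9][OH:2])[OH:7]`. The step drawn here, read from left to right, is a gas-phase addition of the O-H bond of a single water or alcohol molecule across a carbonyl oxide. Partner A is `[O-:2][O+:9]=[C:1](CC(F)(F)F)CC(F)(F)F`, which bears C1, O2 and O9, and partner B is `[OH2:7]`, which bears H7 and O7. In partner A, C1 is double-bonded to O9, which bears the formal positive charge and is joined to the terminal O2 with its formal negative charge. Each of the two arms on C1 is a trifluoroethyl group. As drawn, C1-O7 forms, O2-H7 forms and O7-H7 breaks, while C1-O9 drops to a single bond.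

The forecaster reasoned that the trifluoromethyl groups would pull electron density out of the carbon framework. It reasoned that C1 should then be a better electrophile than in a dialkyl carbonyl oxide, and that this should ease the attack of water and lower the barrier. The forecaster also expected the two substituents on C1 to impede the approach of water, and it expected the carbon to have to pyramidalize, which would raise the barrier against the unsubstituted parent. The forecaster inferred one value for the barrier by weighing these opposing effects. For the saddle point the forecaster expected a long forming C1-O7. The forecaster pictured H7 roughly midway between O2 and O7, and that picture would fix the forming O2-H7 distance. The forecaster concluded that the transition state would be central.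

What follows is electronic energy at ωB97M-V/def2-TZVP on geometries from B3LYP-D3(BJ)/def2-SVP in the gas phase wherever nothing else is named, with each barrier counted from the complex of the two partners. The calculation gives a barrier in electronic energy above the complex of the two partners at ωB97M-V/def2-TZVP//B3LYP-D3(BJ)/def2-SVP in the gas phase that comes to 8.8 kcal/mol. The blind forecast of 14.0 kcal/mol for the barrier in electronic energy above the complex of the two partners at ωB97M-V/def2-TZVP//B3LYP-D3(BJ)/def2-SVP in the gas phase was 5.2 kcal/mol too high. The path runs in one stage, and it ends at the product with a reaction energy of -35.7 kcal/mol in electronic energy between the minima at the two ends of the path at ωB97M-V/def2-TZVP//B3LYP-D3(BJ)/def2-SVP in the gas phase.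

What does it cost to bring the partners into the geometry of the saddle point? The electronic distortion energy of partner B at B3LYP-D3(BJ)/def2-SVP in the gas phase, 5.4 kcal/mol, is smaller than that of partner A, 19.5 kcal/mol. Against that cost stands an electronic interaction energy of -32.7 kcal/mol between the two distorted partners at the transition state at B3LYP-D3(BJ)/def2-SVP in the gas phase.

Now the geometry, starting with the bond between water and carbon. The optimised structure has C1-O7 measuring 2.01 Å at the transition state. The forecast of 1.98 Å for C1-O7 was 0.03 Å too short, which counts as a hit. On the side of the terminal oxygen, the same structure has O2-H7 measuring 1.48 Å. The forecast of 1.25 Å for O2-H7 was 0.23 Å too short. The bond that breaks has O7-H7 measuring 0.98 Å at the reactant end of the path and then O7-H7 measuring 1.07 Å at the transition state.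

By bond order is meant the Wiberg bond order in the IAO basis, by charge the IAO charge, at B3LYP-D3(BJ)/def2-SVP. On the way to the saddle point, partner B has given up 0.07 e of charge at the transition state, and partner A has taken up 0.07 e of charge at the transition state. The attacking oxygen shows -0.72 e on O7 at the reactant end of the path and then -0.61 e on O7 at the transition state. Between the frontier orbitals of the two partners, the gap from the HOMO of partner B to the LUMO of partner A at B3LYP-D3(BJ)/def2-SVP, 5.4 eV, is smaller than the gap from the HOMO of partner A to the LUMO of partner B at B3LYP-D3(BJ)/def2-SVP, 8.2 eV.

In bond orders, the saddle point has C1-O7 with a bond order of 0.35 at the transition state, O2-H7 with a bond order of 0.27 and O7-H7 with a bond order of 0.62. The drawn double bond shows C1-O9 with a bond order of 1.36. Measured between the two ends of the path, C1-O7 has covered 34% of the way to its product bond order, O2-H7 has covered 23% of the way to its product bond order and O7-H7 has covered 22% of the way to its product bond order. For the two bonds to the proton, O2-H7 and O7-H7 are about equally far along at the transition state, and along the path O2-H7 and O7-H7 change together. On average the three forming and breaking bonds stand at 26% of their change in bond order at the transition state, with a synchronicity of 0.84 at the transition state. Where, then, does the saddle point stand on the path? The blind forecast that the transition state would be central does not hold: the saddle point is early.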